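The cyanomethyl member: `N#CC[C@:3]1(c2ccccc2)[CH2:1][C:9](=O)[O:2]1>>N#CC[C:3](c1ccccc1)=[CH2:1].O=[C:9]=[O:2]`

The 2-fluorophenyl member: `O=[C:9]1[CH2:1][C@:3](c2ccccc2)(c2ccccc2F)[O:2]1>>O=[C:9]=[O:2].Fc1ccccc1[C:3](c1ccccc1)=[CH2:1]`

Each of the two reactions drawn here, read from left to right, is a loss of carbon dioxide from a beta-lactone ([2+2] cycloreversion to an alkene).

Same in both: the reactant is a beta-lactone, a four-membered ring. Going around the ring, the atoms run C3, C1, C9, O2. C1 is a ring methylene, C9 is the carbonyl carbon with its exocyclic oxygen, O2 is the ring oxygen joined to C9 and C3, and C3 is a quaternary carbon that carries one phenyl ring. Two ring bonds break, C1-C9 and C3-O2, and no bond forms between atoms that were apart. C1-C3 rises to a double bond, and O2-C9 rises to a double bond. The one group that changes is the second substituent on C3. In the cyanomethyl member it is a methylene carrying a cyano group. In the 2-fluorophenyl member it is a second aromatic ring, with fluorine on the ring carbon next to the one bonded to C3. In both members the changed group is bonded directly to C3, an atom at one end of a breaking bond. The fluorine and the cyano nitrogen stand further off, outside the ring. Each reaction gives two products: carbon dioxide, built from C9, O2 and the carbonyl oxygen, and an alkene with C1 as its methylene end and C3 as its substituted end, still bearing the phenyl ring and the changed group.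

One set of geometries, from B3LYP-D3(BJ)/def2-SVP, serves both kinds of energy, and the harmonic frequencies come from there too; every barrier below is computed at B3LYP-D3(BJ)/def2-SVP in the gas phase; which barrier is the lower is said only for gaps over 1.0 kcal/mol; the zero of both barriers is the reactant at its lowest located minimum; a free energy here means 298.15 K and an ideal gas at 1 atm for every molecule.

The cyanomethyl member comes to a barrier of 33.1 kcal/mol in electronic energy, the 2-fluorophenyl member to one of 29.7 kcal/mol, a gap of 3.4 kcal/mol with the 2-fluorophenyl member as the lower.

In free energy, the cyanomethyl member has a barrier of 30.4 kcal/mol and the 2-fluorophenyl member one of 27.2 kcal/mol; between the two lies a gap of 3.2 kcal/mol, the 2-fluorophenyl member being the lower.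

Going from electronic energy to free energy, the barrier of the cyanomethyl member moves by -2.7 kcal/mol, that of the 2-fluorophenyl member by -2.5 kcal/mol; the 2-fluorophenyl member's barrier less the cyanomethyl member's makes a gap of -3.4 kcal/mol before the change and of -3.2 kcal/mol after, a move of 0.2 kcal/mol.

Among 196 counted pairs that 106 reactions of the class form, by size, the median move is 3.1 kcal/mol for a barrier and 0.3 kcal/mol for a gap, and eight gaps of ten move by 0.7 kcal/mol or less; among the 151 pairs with a called gap in electronic energy the order is the same in free energy for 142, the other way round for none and too close to call for 9; this pair is one of those counted.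

Should a further pair of this class come up, the gap in electronic energy carries over to free energy as it is, within 0.7 kcal/mol in eight cases of ten; against a gap's 0.3 kcal/mol, a barrier's own median move is 3.1 kcal/mol: twice as much or more; what is counted is what the change of the kind of energy does to a pair's gap, not the error of the harmonic treatment.

Here the gap moves by 0.2 kcal/mol, which is within the allowance of 0.7 kcal/mol; and the order stands: the lower barrier is the 2-fluorophenyl member's in electronic energy and in free energy.

How often such an estimate holds was counted on some computed cases of the class; for further cases it may hold less often.

Outside that comparison, on the same geometries, the more reliable ωB97M-V/def2-TZVP gives electronic barriers of 40.3 kcal/mol for the cyanomethyl member and 36.8 kcal/mol for the 2-fluorophenyl member.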